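Here is the step: `CCn1cc([C:8](C)=[O:3])c(=O)c2cc(F)c(N3CCCC3)cc21.[FeH2:6]<-1<-2(<-[P:7](C)(C)CC[NH:4]1CC[P:9]2(C)C)<-[C-]#[O+]>>CCn1cc([C@H:8](C)[O-:3])c(=O)c2cc(F)c(N3CCCC3)cc21.[FeH+:6]<-1<-2(<-[P:7](CC[NH:4]1CC[P:9]2(C)C)(C)C)<-[C-]#[O+]`. The origin of both geometries and energies is a neural network potential, OrbMol v2. Now walk it. Begin at the ethyl group on the ring nitrogen of the first molecule, a pair of fused six-membered rings. Two ring atoms along from that nitrogen you meet C8, which stands outside the ring and carries a methyl group and O3: this is an acetyl group. The next ring carbon bears a ketone. Further on, the benzene ring carries a fluorine and, on the neighbouring carbon, a five-membered pyrrolidine ring joined through its nitrogen. Now cross to the second molecule and its centre, Fe6.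

What sits on the metal? In the starting complex Fe6 carries carbon monoxide and an amine pincer with two dimethylphosphino arms. Fe6 also carries H6a and H6b, N4 carries H4, and two-carbon chains run from N4 to P7 and P9. The step is the shift of a hydride from a pincer complex of iron to a carbonyl group, as far as the ion pair. Which atoms move? As drawn, C8-H6b forms, and Fe6-H6b breaks. In the end drawing C8 carries the ring, the methyl group, O3 and the former H6b, with its handedness marked; O3 bears a negative charge and Fe6 a positive one.

Now the open questions. Do the partners begin apart? The two drawn molecules lie together as one complex at the start. Which spin does the iron take? The complex was taken as a singlet throughout. Does H6b let go of the iron entirely? The drawing leaves it out, but at the end H6b is still held by Fe6 as well. And what becomes of H4? At the end H4 is still on N4 and holds O3, and the two ions lie together as a pair.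

What about the shape? Bond lengths at the start and the end are left out, as too few were checked. Take H6b first. C8-H6b is 1.64 Å in the transition structure. At the saddle point Fe6-H6b reads 1.66 Å. Then turn to the acetyl group. At the transition state O3-C8 stands at 1.26 Å. The amine hydrogen comes next: N4-H4 reads 1.03 Å in the transition structure, and O3···H4 stands at 1.75 Å at the transition state. Finally, look around the iron. Fe6-N4 comes to 2.06 Å in the transition structure, and Fe6-P7 reads 2.17 Å in the transition state. At the saddle point Fe6-P9 is 2.18 Å, and at the saddle point Fe6-H6a measures 1.55 Å.

Now the energies. OrbMol v2 aims to copy ωB97M-V/def2-TZVPD, and a small network taught at that level on like steps corrected its electronic energies. What does the climb cost? Barriers are counted from the starting form, in gas-phase electronic energy. The reactant form faces a barrier of 8.2 kcal/mol. One arrangement and conformer of the partners was followed, and a lower one is not ruled out. The second minimum sits 1.9 kcal/mol above the first, and the product form faces a barrier of 6.3 kcal/mol for the way back. One caution remains. Zero-point energy is left out of the electronic energies, and a hydrogen moves in this step.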